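Which groups sit on the reacting atoms of `O=[C:4]1[CH2:8][CH:3]=[C:9](c2ccccc2Cl)[CH2:1][O:6]1>>O=[C:4]=[O:6].Clc1ccccc1[C:9]([CH:3]=[CH2:8])=[CH2:1]`?

As drawn, from left to right, this step is a retro-hetero-Diels-Alder loss of carbon dioxide from a 3,6-dihydro-2-pyranone to a diene.

The reactant holds a six-membered ring of five carbons and one oxygen. C4 is the carbonyl carbon of the ester group: it bears the exocyclic oxygen and is bonded to the ring oxygen O6 and to C8. C8 is a methylene carbon with two hydrogens. C1, the carbon on the far side of O6, is a methylene carbon as well. Between C8 and C1 stands the ring's alkene, C3 and C9. C3 bears one hydrogen. C9 bears the aryl group, a phenyl ring with a chlorine ortho to the carbon attached to C9.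

What stands on the product side? Two molecules stand there. Carbon dioxide consists of C4 with two oxygens, O6 and the oxygen of the carbonyl group. The diene is an open chain of four carbons in the order C8, C3, C9, C1, with methylene ends at C8 and C1 and the chlorophenyl group on C9.

Which bonds are gone, and which are new? C8-C4 breaks, and C1-O6 breaks. C8-C3 rises to a double bond. C9-C1 rises to a double bond. O6-C4 rises to a double bond. C3-C9 drops to a single bond.

Electronic energies in the gas phase are used throughout; both levels are run on one set of geometries, from B3LYP-D3(BJ)/def2-SVP; each reaction energy is taken between the separate, relaxed molecules of the two sides.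

The reaction energy of this step is -0.2 kcal/mol at B3LYP/def2-SVP, 3.4 kcal/mol at B3LYP-D3(BJ)/def2-SVP, a shift of +3.6 kcal/mol; the reaction energy's sign turns between the two levels.

In this class, with 492 steps counted, the shift has a median of +4.3 kcal/mol, eight of ten from +3.6 kcal/mol to +5.9 kcal/mol; this step, one of those counted, lies at the lower end of that span.

As to a further step of the class, add 4.3 kcal/mol to the value at B3LYP/def2-SVP, and the result estimates its reaction energy at B3LYP-D3(BJ)/def2-SVP, allowing 1.6 kcal/mol, that span's farthest reach from its median; what the margin covers is the shift's spread among the counted steps, not the error of either level.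

For this step the rule yields -0.2 kcal/mol plus 4.3 kcal/mol, that is 4.1 kcal/mol, where B3LYP-D3(BJ)/def2-SVP gives 3.4 kcal/mol; 0.7 kcal/mol apart, inside the margin.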